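The question is this: given only the two structures of the step `C[N:5]=[N+:9]=[N-:3].CC(C)[C:7]1=[CH:6]CCC1>>CC(C)[C@@:7]12CCC[C@@H:6]1[N:3]=[N:9][N:5]2C`, how high is the barrier, how long are the forming bonds at the transition state, and what does that transition state look like?

The forecaster could see the structures, the bonds that change, the level, the medium and what was asked, and it could see no number of the calculation. As drawn, from left to right, this step is a 1,3-dipolar cycloaddition of an azide to an alkene. Partner A is `C[N:5]=[N+:9]=[N-:3]`, which bears N3, N5 and N9, and partner B is `CC(C)[C:7]1=[CH:6]CCC1`, which bears C6 and C7. In the drawing, N5 carries the methyl group, N9 is the central nitrogen and N3 is the terminal one. C7 bears the isopropyl group and has no hydrogen, while C6 bears one hydrogen, and the double bond between them lies in a five-membered ring. Two bonds form, N5-C7 and N3-C6. C7-C6 drops to a single bond, N5-N9 drops to a single bond, and the three nitrogens join C6 and C7 in a new five-membered ring.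

The forecaster reasoned that neither partner was strongly activated. The forecaster expected a barrier above what an activated partner would give. It argued that the isopropyl group on C7 would raise the barrier somewhat as the methylated nitrogen approached. The forecaster mistook N3 for the more nucleophilic end of partner A, which in an azide is the substituted nitrogen, here N5, and thought N3 would attack the less substituted C6. N3-C6 should therefore be the shorter forming bond. N5-C7 should be the longer one, since it would join the methylated nitrogen to a carbon bearing the isopropyl group. The forecaster pictured the double bond of partner B as only partly pyramidalized. It reasoned that both forming bonds would remain long and that the azide would stay nearly linear. The forecaster concluded that the transition state would be central.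

Now to the calculation. Unless something else is named, barriers are counted from the complex of the two partners and given in electronic energy, in the gas phase, at ωB97M-V/def2-TZVP//B3LYP-D3(BJ)/def2-SVP. The first energy to look at splits the climb into what the partners pay to deform and what they get back from each other. The 22.0 kcal/mol of electronic energy to distort partner A, the 7.7 kcal/mol of electronic energy to distort partner B and the electronic interaction energy of -17.8 kcal/mol between them add up to the barrier of 11.9 kcal/mol in electronic energy above the separated molecules at B3LYP-D3(BJ)/def2-SVP in the gas phase. From the complex, the step faces a barrier of 22.9 kcal/mol at ωB97M-V/def2-TZVP//B3LYP-D3(BJ)/def2-SVP in the gas phase, in electronic energy, above the complex of the two partners. The blind forecast of 23.0 kcal/mol for the barrier in electronic energy above the complex of the two partners at ωB97M-V/def2-TZVP//B3LYP-D3(BJ)/def2-SVP in the gas phase lies 0.1 kcal/mol over the calculated value and counts as a hit. Across the whole step the calculation has a -29.0 kcal/mol reaction energy at ωB97M-V/def2-TZVP//B3LYP-D3(BJ)/def2-SVP in the gas phase, in electronic energy, between the minima at the two ends of the path.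

Next come the frontier orbitals. Of the two possible pairings, the gap from the HOMO of partner B to the LUMO of partner A at B3LYP-D3(BJ)/def2-SVP, 5.5 eV, is smaller than the gap from the HOMO of partner A to the LUMO of partner B at B3LYP-D3(BJ)/def2-SVP, 7.7 eV.

Then the geometry. The optimised saddle point has a single imaginary frequency of 361i cm-1. Of the new bonds, the calculation places N5-C7 at 2.22 Å at the transition state. The forecast of 2.35 Å for N5-C7 is 0.13 Å longer than the calculated value and counts as a hit. The bond on the other side of the new ring comes as N3-C6 at 2.13 Å. The forecast of 2.10 Å for N3-C6 is 0.03 Å shorter than the calculated value and counts as a hit. The product supplies the reference, with N5-C7 at 1.47 Å at the product end of the path and N3-C6 at 1.48 Å.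

How far have the bonds come by that point? Charges are IAO charges and bond orders are Wiberg bond orders in the IAO basis, at B3LYP-D3(BJ)/def2-SVP. The forming bonds stand with a bond order of 0.28 for N5-C7 at the transition state and a bond order of 0.36 for N3-C6. N5-C7 has covered 29% of the way to its product bond order, and N3-C6 has covered 36% of the way to its product bond order. The two forming bonds have made 33% of their change in bond order on average. The three other bonds on the path stand with a bond order of 1.49 for C7-C6, a bond order of 1.43 for N5-N9 and a bond order of 2.06 for N9-N3. Charge passes between the partners as well: partner B has given up 0.10 e of charge at the transition state, and partner A has taken up 0.10 e of charge at the transition state. Along the path the bonds change in one stage. The blind forecast that the transition state would be central does not hold: the transition state is early.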